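`[H]/N=[CH:7]\[O:4][CH:1](CC)[NH:5]O`

N5-C7 has to form, and O4-C7 and C1-N5 have to break: what barrier does the step `[H]/N=[CH:7]\[O:4][CH:1](CC)[NH:5]O>>CC[CH:1]=[O:4].[H]/N=[CH:7]\[NH:5]O` have, and where does it stand among the steps classed with it? The steps classed with this one are steps that start from one molecule, taken from two public data sets and computed anew; they share one pattern of bonds with it: a carbon-nitrogen bond forms, a carbon-nitrogen bond breaks, a carbon-oxygen bond breaks and a carbon-oxygen single bond becomes a double bond. Of a structure only the changing bonds, and which of them have an atom in common, decide on membership; 10 non-hydrogen atoms is the largest member's size. The reactant `[H]/N=[CH:7]\[O:4][CH:1](CC)[NH:5]O` is one open-chain molecule, and no atom in it or in the two products carries a formal charge. C1 bears one hydrogen, an ethyl group, O4 and N5. N5 bears one hydrogen and a hydroxy group besides C1. O4 is the oxygen bridging C1 and C7. C7 bears one hydrogen and a double bond to an imine nitrogen, which has a hydrogen of its own. Along the chain the reacting atoms run C7, O4, C1, N5, and at the saddle point they form a ring of four atoms. The step splits the molecule in two. C1-O4 rises to a double bond. The fragment holding C1 and O4 is propanal, `CC[CH:1]=[O:4]`, in which O4 bears nothing but C1. The new bond N5-C7 gives `[H]/N=[CH:7]\[NH:5]O`, in which C7 now carries the hydroxyamino nitrogen N5 where O4 stood, along with its imine nitrogen and its hydrogen. Barriers from the minimum at the reactant end of the path, in electronic energy, in the gas phase, on geometries optimised at B3LYP-D3(BJ)/def2-SVP. This step's barrier reads 51.7 kcal/mol at B3LYP-D3(BJ)/def2-SVP and 53.1 kcal/mol at ωB97M-V/def2-TZVP, a move by +1.4 kcal/mol. The class's own record, 128 steps computed alike: a median move of +1.0 kcal/mol, eight of ten from -1.4 kcal/mol to +4.9 kcal/mol: this step lies inside that span. Here the allowance outweighs the class's median move, +1.0 kcal/mol; the barrier at ωB97M-V/def2-TZVP of a next step computed alike is estimated by its barrier at B3LYP-D3(BJ)/def2-SVP with the class's median added, give or take 3.9 kcal/mol: eight of ten or more of the counted steps lay inside. For this step the sum of 51.7 kcal/mol and the median is 52.7 kcal/mol; the barrier at ωB97M-V/def2-TZVP is 53.1 kcal/mol, 0.4 kcal/mol away, within the allowance; without the median the distance is 1.4 kcal/mol. This step belongs to the 128 steps counted.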